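Let us start with what is drawn on the board. The ring partner is `C[c:6]1[cH:3][cH:1]c(=O)o[cH:9]1`, a six-membered ring with a ring oxygen and a carbonyl group. C1 sits next to the carbonyl carbon, C9 is bonded to the ring oxygen, and C6 bears a methyl group. The other partner is `CO[C:8]#[C:2]C`, with a methoxy group on C8 and a methyl group on C2. C1-C8 forms and C9-C2 forms, and we arrive at the bicyclic lactone `COC1=C(C)[C@H]2OC(=O)[C@@H]1C=C2C`.

Now, what would one expect from the structures alone? The forecaster reasoned that the ring has to give up some of its cyclic stabilisation and that the alkyne has to bend at both ends. It thought that the pairing of a ring depleted by its carbonyl group with an alkyne fed by its methoxy group should bring the barrier down again. For the reaction energy, the forecaster argued that the trade of pi bonds for new single bonds should release energy. It expected the lost conjugation and the bridged framework to take part of that back.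

Before any energy goes on the board we fix the convention: the level is ωB97M-V/def2-TZVP//B3LYP-D3(BJ)/def2-SVP in the gas phase and the energies are given in electronic energy, unless something else is named; a barrier is counted from the complex of the two partners. For this saddle point the calculation gives a barrier of 29.7 kcal/mol in electronic energy above the complex of the two partners at ωB97M-V/def2-TZVP//B3LYP-D3(BJ)/def2-SVP in the gas phase. On the height of the climb, the blind forecast of 24.0 kcal/mol for the barrier in electronic energy above the complex of the two partners at ωB97M-V/def2-TZVP//B3LYP-D3(BJ)/def2-SVP in the gas phase lies 5.7 kcal/mol under the calculated value. The far end of the path shows a reaction energy of -40.8 kcal/mol in electronic energy between the minima at the two ends of the path at ωB97M-V/def2-TZVP//B3LYP-D3(BJ)/def2-SVP in the gas phase. The blind forecast of -22.0 kcal/mol for the reaction energy in electronic energy between the minima at the two ends of the path at ωB97M-V/def2-TZVP//B3LYP-D3(BJ)/def2-SVP in the gas phase lies 18.8 kcal/mol over the calculated value.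

We now walk through the kinds of energy. With the vibrational ground state included, going from electronic energy to electronic energy with zero-point energy at B3LYP-D3(BJ)/def2-SVP in the gas phase moves the barrier, counted from the complex of the two partners, by 0.1 kcal/mol, which counts as about the same. The enthalpy of activation is the difference in heat content between saddle point and starting minimum, thermal terms included. For that kind, going from electronic energy to enthalpy at B3LYP-D3(BJ)/def2-SVP in the gas phase lowers the barrier, counted from the complex of the two partners, by 1.1 kcal/mol. One step on, going from electronic energy to free energy (harmonic, 1 atm) at B3LYP-D3(BJ)/def2-SVP in the gas phase raises the barrier, counted from the complex of the two partners, by 2.5 kcal/mol. With the soft vibrations handled the other way, going from electronic energy to free energy (low modes after Grimme, 1 atm) at B3LYP-D3(BJ)/def2-SVP in the gas phase raises the barrier, counted from the complex of the two partners, by 1.5 kcal/mol. At the other standard state we write down a barrier of 32.2 kcal/mol in free energy (harmonic, 1 M) above the complex of the two partners at ωB97M-V/def2-TZVP//B3LYP-D3(BJ)/def2-SVP in the gas phase.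

Last, we keep the geometries and change the level: the barrier in electronic energy above the complex of the two partners in the gas phase, always with the saddle point and the minima on both sides as optimised at B3LYP-D3(BJ)/def2-SVP, comes to 28.1 kcal/mol at B3LYP-D3(BJ)/def2-SVP, 27.1 kcal/mol at B3LYP-D3(BJ)/6-31G(d), 31.8 kcal/mol at ωB97X-D/6-311+G(d,p) and 29.7 kcal/mol at ωB97M-V/def2-TZVP. For the first change, set against B3LYP-D3(BJ)/def2-SVP, B3LYP-D3(BJ)/6-31G(d)//B3LYP-D3(BJ)/def2-SVP moves the barrier, counted from the complex of the two partners, by 0.9 kcal/mol, which counts as about the same, both in electronic energy in the gas phase. For the second, set against B3LYP-D3(BJ)/def2-SVP, ωB97X-D/6-311+G(d,p)//B3LYP-D3(BJ)/def2-SVP raises the barrier, counted from the complex of the two partners, by 3.7 kcal/mol, both in electronic energy in the gas phase.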